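A: Take what the forecaster could see: the structures, the bonds that change, the level and the medium. It could see no energy, no length and no bond order from the calculation. The reaction as drawn was in front of it: `FC(CO[C@]([O-:7])([C@H](OC(=O)c1n(Cc2ccc(cc2)F)ccc1)[C@@H](O)C(=O)O)[NH+:5]1CCCC1)(F)F.[nH:3]1[c:2](cccc1)=[O:1]>>c1(ccc(cc1)Cn1c(ccc1)C(=O)O[C@@H]([C@]([OH:7])([N:5]1CCCC1)OCC(F)(F)F)[C@@H](O)C(O)=O)F.[OH:1][c:2]1cccc[n:3]1`

B: What kind of step is that?

A: In kind, the step is a proton relay by way of 2-pyridone that turns a zwitterionic tetrahedral adduct into the neutral form.

B: Read the structures for me.

A: In the substrate, N5 carries H5 and a positive charge, and O7 carries a negative charge. Both atoms stand on one tetrahedral carbon, which also bears a trifluoroethoxy group. The pyridone is a ring of six atoms, with H3 on N3 and O1 doubly bonded to C2. O7-H3 and H5-O1 form, while N5-H5 and N3-H3 break. Neither product carries a formal charge.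

B: How did the forecaster get from there to a barrier?

A: The forecaster reasoned that the zwitterion would lie very high in energy in the gas phase. It argued that the oxide would be strongly basic. It also reasoned that two oxygens on the same carbon would make the ammonium unusually acidic. It expected the barrier to reflect mostly the shallow well keeping the zwitterion a minimum at all.

B: And the two bonds that break?

A: The forecaster judged the naked oxide to be the strongest driving force. It expected N3-H3 to be clearly stretched for that reason. N5-H5 should be stretched less, because O1 should become a good acceptor only once the pyridone has lost H3.

B: Now the calculation.

A: The measure is gas-phase electronic energy, from the minimum at the start of the path; at the start of the path the molecules form one complex. The neural network potential OrbMol v2 provided the energies and geometries.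

B: How high is the step?

A: The calculation arrives at a barrier of 6.0 kcal/mol. The blind forecast of 2.5 kcal/mol for the barrier proved 3.5 kcal/mol too low. Just one starting arrangement and conformer of the partners was followed.

B: And the energy of the step as a whole?

A: It comes to a -0.2 kcal/mol reaction energy from one end of the path to the other, where the products stay together as one complex. At this level, and measured against that product complex, the bound zwitterion lies lower in energy than the forecaster expected.

B: What does the saddle point look like at the two bonds that form?

A: O7-H3 at the saddle point, 1.13 Å, is shorter than H5-O1, 1.42 Å. The products have O7-H3 of length 1.00 Å at the end of the path and H5-O1 measuring 1.00 Å in the path's last minimum.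

B: Can you put that in bond orders as well?

A: Yes, and the Wiberg bond orders were computed with GFN2-xTB. The optimised saddle point shows a bond order of 0.53 for O7-H3 in the transition state and a bond order of 0.25 for H5-O1. On the pyridone ring, the carbon-oxygen bond comes with a bond order of 1.35 for O1-C2.

B: Then the two bonds that break.

A: Their values at the transition state are a bond order of 0.64 for N5-H5 and a bond order of 0.33 for N3-H3.

B: What are the lengths, taking the ammonium side?

A: The reactants have an N5-H5 length of 1.04 Å at the path's start, and the saddle point has an N5-H5 separation of 1.13 Å in the transition state. The forecast of 1.13 Å for N5-H5 was right to the printed digit.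

B: And on the pyridone side?

A: There the reactants have N3-H3 measuring 1.05 Å at the reactant end, and the saddle point has an N3-H3 distance of 1.38 Å in the transition state. The guess of 1.25 Å for N3-H3 turned out 0.13 Å too short. The potential approximates ωB97M-V with def2-TZVPD. The energy of the saddle point was lowered by three tenths of a kcal/mol, to agree with DFT on related steps. Zero-point energy is missing from the electronic energies, while a hydrogen moves in this step.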